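Let us start at the reactant end of the path, where you have two molecules and every bond still stands as drawn: `C=C/[CH:3]=[N+:1](/C)[O-:2].c1cncc(C[C:4]#[CH:9])c1>>C=C[C@@H:3]1[N:1](C)[O:2][C:4](Cc2cccnc2)=[CH:9]1`. Take the left molecule. C3 carries a vinyl group and one hydrogen, and a double bond joins it to N1. N1 carries a methyl group and the formal positive charge. O2 is bonded to N1 and carries the formal negative charge. You can read these three atoms as a chain, C3, N1, O2, with a carbon at one end and an oxygen at the other. Now the right molecule: a pyridine ring with a methylene group on it, and that methylene group leads to C4. A triple bond joins C4 to C9, and C9 is the terminal carbon, with one hydrogen.

Now read across the arrow. As drawn, from left to right, this step is a 1,3-dipolar cycloaddition of a nitrone to an alkyne. On the right you find a five-membered ring. Its members are C3, N1, O2, C4 and C9. Two bonds form: C3-C9 and O2-C4. C3-N1 drops to a single bond. C9-C4 is drawn triple on the left and double on the right. N1 keeps its methyl group, C3 keeps its vinyl group, and C4 keeps the methylene group with the pyridine ring. The formal charges on N1 and O2 are gone from the drawing. You can check all of this with a pencil. What the drawing leaves open is the energy along the way and the place of the transition state.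

From here on, the setting, unless another is named: electronic energy, B3LYP-D3(BJ)/def2-SVP, the gas phase, with a barrier measured from the complex of the two partners. Throughout, the charges are IAO charges and the bond orders are of Wiberg's kind, in the IAO basis.

Put your eye on C3 and C9, and on O2 and C4. In the calculation, 25% of the way along the stretch of the path in which the bonds change, the electronic energy at B3LYP-D3(BJ)/def2-SVP in the gas phase lies 15.4 kcal/mol above the complex of the two partners; C3-C9 measures 2.36 Å (bond order 0.17), O2-C4 measures 2.25 Å (0.17).

Where does the transition state lie? The transition state lies at 41% of the stretch of the path in which the bonds change. How high is it? The computed climb comes out as an 18.3 kcal/mol barrier in electronic energy above the complex of the two partners at B3LYP-D3(BJ)/def2-SVP in the gas phase. Beside it stands a 19.9 kcal/mol barrier in electronic energy above the complex of the two partners at ωB97M-V/def2-TZVP//B3LYP-D3(BJ)/def2-SVP in the gas phase. And how far have the two forming bonds come at that point? At the transition state the two forming bonds stand, on average, at 33% of their change in bond order; under 40% counts as early and over 60% as late, so it is early; the per cent of the stretch measures something else, the place on the way. The path runs in one stage.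

Now look again at C3-C9 and O2-C4, the two bonds that close the ring. Next on the path, 51% of the way along the stretch of the path in which the bonds change, the electronic energy at B3LYP-D3(BJ)/def2-SVP in the gas phase lies 16.3 kcal/mol above the complex of the two partners; C3-C9 measures 2.04 Å (bond order 0.51), O2-C4 measures 1.98 Å (0.45). At 51% of that stretch the path is not yet at its end: the energy there lies 51.0 kcal/mol above the minimum at the product end of the path. Across the step, the calculation gives a reaction energy that comes to -34.7 kcal/mol in electronic energy between the minima at the two ends of the path at B3LYP-D3(BJ)/def2-SVP in the gas phase.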